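The ring of reacting atoms at the saddle point of `Br/[CH:5]=[CH:7]/[CH:1]=[CH2:8].O=C1OCC[C:2]1=[CH2:4]>>O=C1OCC[C@@:2]12[C@@H:5](Br)[CH:7]=[CH:1][CH2:8][CH2:4]2` has six members: C5, C7, C1 and C8 from `C=C/C=C/Br`, and C2 and C4 from `C=C1CCOC1=O`. The step drawn here, read from left to right, is a Diels-Alder reaction.

The drawing shows what has to change along this ring. C8, the methylene end of the four-carbon chain, meets C4, the methylene carbon of the other molecule, and C8-C4 forms. At the opposite end of the chain, C5 carries the bromine atom. It meets C2, the ring carbon next to the carbonyl group, and C5-C2 forms. C1-C7 rises to a double bond. C7-C5 drops to a single bond, as do C8-C1 and C4-C2. In the product, C2 belongs to two rings: the five-membered ring that holds the ester group, and a new six-membered carbon ring with the bromine atom on C5.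

The saddle point discussed here is endo. It and the minima on both sides were optimised at B3LYP-D3(BJ)/def2-SVP, and each other level named below is a single point on those geometries. How high is the barrier at the geometry's own level? What does each other level give for the same structures, and how far does each number stand from the first?

Unless something else is named, an energy here is an electronic energy at B3LYP-D3(BJ)/def2-SVP in the gas phase and a barrier is counted from the separated molecules. The calculation starts this comparison from a 10.5 kcal/mol barrier at B3LYP-D3(BJ)/def2-SVP in the gas phase, in electronic energy, above the separated molecules. The first single point changes the basis set alone and yields a 14.8 kcal/mol barrier at B3LYP-D3(BJ)/def2-TZVP//B3LYP-D3(BJ)/def2-SVP in the gas phase, in electronic energy, above the separated molecules. The next two keep the basis set of the geometry, each with another functional. One of them yields a 9.1 kcal/mol barrier at PBE0-D3(BJ)/def2-SVP//B3LYP-D3(BJ)/def2-SVP in the gas phase, in electronic energy, above the separated molecules. The other yields a 15.3 kcal/mol barrier at ωB97X-D/def2-SVP//B3LYP-D3(BJ)/def2-SVP in the gas phase, in electronic energy, above the separated molecules.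

Now the whole step, from the separate reactants to the product. At the geometry's own level the calculation arrives at a reaction energy of -46.0 kcal/mol at B3LYP-D3(BJ)/def2-SVP in the gas phase, in electronic energy, between the separate, relaxed molecules of the two sides. The single point with the other basis set yields a reaction energy of -37.8 kcal/mol at B3LYP-D3(BJ)/def2-TZVP//B3LYP-D3(BJ)/def2-SVP in the gas phase, in electronic energy, between the separate, relaxed molecules of the two sides. The next single point yields a reaction energy of -55.1 kcal/mol at PBE0-D3(BJ)/def2-SVP//B3LYP-D3(BJ)/def2-SVP in the gas phase, in electronic energy, between the separate, relaxed molecules of the two sides. The last one yields a reaction energy of -52.0 kcal/mol at ωB97X-D/def2-SVP//B3LYP-D3(BJ)/def2-SVP in the gas phase, in electronic energy, between the separate, relaxed molecules of the two sides.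

What remains is the distance of each barrier from the starting figure, in the same order of levels. Set against B3LYP-D3(BJ)/def2-SVP, B3LYP-D3(BJ)/def2-TZVP//B3LYP-D3(BJ)/def2-SVP raises the barrier, counted from the separated molecules, by 4.3 kcal/mol; both barriers are in electronic energy in the gas phase. Turning to the next level, set against B3LYP-D3(BJ)/def2-SVP, PBE0-D3(BJ)/def2-SVP//B3LYP-D3(BJ)/def2-SVP lowers the barrier, counted from the separated molecules, by 1.4 kcal/mol; both barriers are in electronic energy in the gas phase. Finally, set against B3LYP-D3(BJ)/def2-SVP, ωB97X-D/def2-SVP//B3LYP-D3(BJ)/def2-SVP raises the barrier, counted from the separated molecules, by 4.8 kcal/mol; both barriers are in electronic energy in the gas phase. Outside that comparison, ωB97M-V/def2-TZVP, which benchmarks usually find more accurate, gives this step a barrier of 18.1 kcal/mol and a reaction energy of -46.7 kcal/mol on the same geometries.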